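`C=[C:4]([N:7](C)C)[CH:8](N)[C:9]#N`

The drawing puts a dimethylamino group on C4, and an amino group and a cyano group on the neighbouring C8: `C=[C:4]([N:7](C)C)[CH:8](N)[C:9]#N>>C=[C:4]=[CH:8]N.C[N:7](C)[C:9]#N`. A class here gathers steps in which the same bonds change; in this step a carbon-nitrogen bond forms, a carbon-carbon bond breaks, a carbon-nitrogen bond breaks and a carbon-carbon single bond becomes a double bond; its fellow members are steps that start from one molecule, from two public data sets, recomputed here. The sorting looks at the changing bonds and at which of them share an atom, at nothing beyond in the molecule; the members hold up to 10 non-hydrogen atoms. The starting material is a single open-chain molecule. C4 is joined by a carbon-carbon double bond to a methylene end, and by single bonds to C8 and to N7, the nitrogen that carries the two methyl groups. C8 is a saturated carbon holding one hydrogen, the amino group and C9, the carbon of the cyano group. N7 and C9 have no bond to each other in this molecule: the path between them runs through C4 and C8, three bonds long. In this step N7-C4 breaks, C8-C9 breaks, and N7-C9 forms as a new bond. C8-C4 rises to a double bond. At the saddle point C4, C8, C9 and N7 form a ring of four atoms. Two molecules come out of the one. In `C=[C:4]=[CH:8]N`, C4 stands in two double bonds, one to the methylene carbon and one to C8, and C8 bears the amino group and its hydrogen. In `C[N:7](C)[C:9]#N`, N7 with its two methyl groups sits on the cyano carbon C9. Electronic energies in the gas phase, barriers from the minimum at the reactant end of the path; both levels on geometries from B3LYP-D3(BJ)/def2-SVP. 85.4 kcal/mol at B3LYP-D3(BJ)/def2-SVP, 91.8 kcal/mol at ωB97M-V/def2-TZVP: this step's barrier moves by +6.4 kcal/mol between the two. In its class, 419 steps computed alike, the same change comes to +3.8 kcal/mol in the median and to between +0.7 kcal/mol and +7.7 kcal/mol in eight of ten: this step lies inside that span. The class moves by +3.8 kcal/mol in the median, by less than its allowance; on a single step the median may help or not; what carries over to a next step computed alike is the barrier at B3LYP-D3(BJ)/def2-SVP plus the class's median, with an allowance of 3.9 kcal/mol, as an estimate of the barrier at ωB97M-V/def2-TZVP: the sum lay that near in eight of ten or more of the steps counted. If nothing is added, this step's barrier at B3LYP-D3(BJ)/def2-SVP is 6.4 kcal/mol off the one at ωB97M-V/def2-TZVP; the class's median added gives a sum of 89.2 kcal/mol, 2.6 kcal/mol away: within the allowance. This step belongs to the 419 steps counted.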